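We start with what is on the board: `CC[C:6]#[N+:7][O-:9].C/[CH:4]=[CH:2]/Cl>>CC[C:6]1=[N:7][O:9][C@@H:4](C)[C@@H:2]1Cl`. C6 carries an ethyl group and is joined to N7, and N7 carries O9. In the alkene, C2 carries the chlorine and C4 carries a methyl group, and the two substituents stand trans across C2-C4. As drawn, from left to right, this step is a 1,3-dipolar cycloaddition of a nitrile oxide to an alkene. The drawing asks for two new bonds: C6-C2 forms and O9-C4 forms. C2-C4 drops to a single bond, and C6-N7 drops to a double bond. The product ring holds five atoms: C6, N7, O9, C4 and C2.

How high is the climb to that ring? The forecaster reasoned that both new bonds would grow in a single transition state. It reasoned that the new sigma bonds would repay the lost pi bonds only once the partners had distorted, and that this distortion would set the barrier. The forecaster thought the chlorine should lower the empty orbital of the alkene and help the interaction with the dipole. The forecaster reasoned that trading two pi bonds for two sigma bonds should release energy, and that forming a stable five-membered ring should add to it. It expected the weaker pi system of the chlorinated alkene to add to the driving force.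

We need a convention for the numbers: unless something else is named, barriers are counted from the separated molecules and given in electronic energy, in the gas phase, at ωB97M-V/def2-TZVP//B3LYP-D3(BJ)/def2-SVP. The calculation gives a 14.4 kcal/mol barrier at ωB97M-V/def2-TZVP//B3LYP-D3(BJ)/def2-SVP in the gas phase, in electronic energy, above the separated molecules. The blind forecast of 15.0 kcal/mol for the barrier in electronic energy above the separated molecules at ωB97M-V/def2-TZVP//B3LYP-D3(BJ)/def2-SVP in the gas phase came out 0.6 kcal/mol too high, which counts as a hit.

Now we walk through the kinds of energy for this one saddle point. Next on the board goes a 15.2 kcal/mol barrier at ωB97M-V/def2-TZVP//B3LYP-D3(BJ)/def2-SVP in the gas phase, in electronic energy with zero-point energy, above the separated molecules. Enthalpy takes its turn with a 14.7 kcal/mol barrier at ωB97M-V/def2-TZVP//B3LYP-D3(BJ)/def2-SVP in the gas phase, in enthalpy, above the separated molecules. The next quantity is the gap between the saddle point and the starting molecules at a given temperature and standard state, and it is the one that enters the rate constant. The harmonic treatment gives a 27.5 kcal/mol barrier at ωB97M-V/def2-TZVP//B3LYP-D3(BJ)/def2-SVP in the gas phase, in free energy (harmonic, 1 atm), above the separated molecules. Treating the low modes after Grimme, we arrive at a 28.1 kcal/mol barrier at ωB97M-V/def2-TZVP//B3LYP-D3(BJ)/def2-SVP in the gas phase, in free energy (low modes after Grimme, 1 atm), above the separated molecules. The standard state is the last thing we vary, and here we write a 25.7 kcal/mol barrier at ωB97M-V/def2-TZVP//B3LYP-D3(BJ)/def2-SVP in the gas phase, in free energy (harmonic, 1 M), above the separated molecules. With the low modes after Grimme, that standard state gives a 26.2 kcal/mol barrier at ωB97M-V/def2-TZVP//B3LYP-D3(BJ)/def2-SVP in the gas phase, in free energy (low modes after Grimme, 1 M), above the separated molecules.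

That leaves where the step leads. The step ends at a -44.2 kcal/mol reaction energy at ωB97M-V/def2-TZVP//B3LYP-D3(BJ)/def2-SVP in the gas phase, in electronic energy, between the minima at the two ends of the path. We also record a -36.4 kcal/mol reaction energy at B3LYP-D3(BJ)/def2-SVP in the gas phase, in electronic energy, between the minima at the two ends of the path. The two sides stand at a -49.8 kcal/mol reaction energy at ωB97M-V/def2-TZVP//B3LYP-D3(BJ)/def2-SVP in the gas phase, in electronic energy, between the separate, relaxed molecules of the two sides. The blind forecast of -45.0 kcal/mol for the reaction energy in electronic energy between the separate, relaxed molecules of the two sides at ωB97M-V/def2-TZVP//B3LYP-D3(BJ)/def2-SVP in the gas phase came out 4.8 kcal/mol too high.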